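`C[CH:8](C)[S:1][S@@:5](C)=[O:3]`

The bonds change in a ring of five reacting atoms: C8, S1, S5, O3 and H8. As drawn, the step is `C[CH:8](C)[S:1][S@@:5](C)=[O:3]>>C[C:8](C)=[S:1].C[S:5][OH:3]`.

As drawn, from left to right, this step is a syn elimination of a thiosulfinate over five centres, giving a thiocarbonyl compound and a sulfenic acid.

What are the molecules on the two sides? On the left stands one, the thiosulfinate `C[CH:8](C)[S:1][S@@:5](C)=[O:3]`, whose S1 end carries an isopropyl group and whose S5 end carries the oxygen O3. On the right stand two: the thiocarbonyl compound `C[C:8](C)=[S:1]`, which holds C8 and S1, and the sulfenic acid `C[S:5][OH:3]`, which holds S5, O3 and H8.

Which bonds are new, and which are gone? H8-O3 forms. H8-C8 and S1-S5 break. C8-S1 rises to a double bond, and S5-O3 drops to a single bond.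

What sits at the reacting atoms? C8 carries two methyl groups, and H8 is its only hydrogen. S5 carries one methyl group and is a stereocentre in the thiosulfinate as drawn.

A reaction energy here is the product side's energy less the reactant side's, taken between the separate, relaxed molecules of the two sides; in this class one molecule becomes two; geometries, harmonic frequencies and energies are all computed at B3LYP-D3(BJ)/def2-SVP in the gas phase; 298.15 K, every species an ideal gas at 1 atm. The correction of this step is -15.0 kcal/mol: its reaction energy is 11.3 kcal/mol in electronic energy and -3.7 kcal/mol in free energy. The entropy term alone comes to -12.9 kcal/mol: two molecules move and turn freely where one did, and what was vibration is now free motion; the remaining -2.1 kcal/mol of the correction comes from zero-point energy and thermal enthalpy. Across all classes, over 8,144 computed steps in which one molecule becomes two (none larger than 24 non-hydrogen atoms), the middle one of the corrections is -15.1 kcal/mol; four in five stay between -17.1 kcal/mol and -13.3 kcal/mol; where no class is known, take 15.1 kcal/mol off the electronic reaction energy and keep a margin of 2.0 kcal/mol. That margin comes from the steps counted, most of which lose a small molecule, and does not hold for every class: many steps that split a molecule take off about 18 kcal/mol. -14.2 kcal/mol is the median correction of 83 counted steps of this one class; four in five of them lie from -15.4 kcal/mol to -13.5 kcal/mol; this step's own correction lies inside that range. With the class known, take 14.2 kcal/mol off a further step's electronic reaction energy to get the one in free energy, with a margin of 1.2 kcal/mol, that range's farthest reach from its median; neither margin says how accurate a reaction energy is at this level: each measures the spread of the correction. Here the rule by the count of molecules yields -3.8 kcal/mol and the calculation -3.7 kcal/mol: a gap of 0.1 kcal/mol, inside that rule's margin of 2.0 kcal/mol. The class's rule, worked likewise: 11.3 kcal/mol less 14.2 kcal/mol gives -2.9 kcal/mol, 0.8 kcal/mol from the computed -3.7 kcal/mol, inside the class's margin of 1.2 kcal/mol; of the two the rule by the count of molecules lands nearer.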